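`O[C:2](O)=[O:3].C/[CH:8]=[N:9]\O`

Note to self, reacting atoms as drawn: in carbonic acid, C2 carries two hydroxyl groups and a double bond to O3; in acetaldehyde oxime, C8 carries a methyl group, one hydrogen and a double bond to N9, and N9 carries a hydroxyl group. Two neutral molecules on the left, one neutral ring on the right: `O[C:2](O)=[O:3].C/[CH:8]=[N:9]\O>>C[C@H:8]1[O:3][C:2](O)(O)[N:9]1O`. The steps classed with this one are steps that start from two molecules, taken from a public data set and computed anew; they share one pattern of bonds with it: a carbon-nitrogen bond forms, a carbon-oxygen bond forms, a carbon-nitrogen double bond becomes a single bond and a carbon-oxygen double bond becomes a single bond. The sorting looks at the changing bonds and at which of them share an atom, at nothing beyond in the molecules; the members hold up to 9 non-hydrogen atoms. Now the bonds of this step. Two bonds form, N9-C2 and C8-O3, and both run between the two molecules. Each new bond joins one end of the carbon-oxygen double bond to one end of the carbon-nitrogen double bond: the carbon of the first pairs with the nitrogen of the second, and the oxygen of the first pairs with the carbon of the second. C2-O3 drops to a single bond, and C8-N9 drops to a single bond. At the saddle point, the reacting atoms form a ring of four atoms. The product, `C[C@H:8]1[O:3][C:2](O)(O)[N:9]1O`, has a four-membered ring as its new feature, with O3 and N9 facing each other across it. C2 now bears O3, N9 and two hydroxyl groups. C8 now bears O3, N9, a methyl group and a hydrogen, and it is a stereocentre as drawn. N9 now bears two carbons and a hydroxyl group. On geometries from B3LYP-D3(BJ)/def2-SVP throughout: electronic energies in the gas phase, with barriers from the separated molecules. This step's barrier reads 47.7 kcal/mol at B3LYP-D3(BJ)/def2-SVP and 51.4 kcal/mol at ωB97M-V/def2-TZVP, a move by +3.7 kcal/mol. The class's own record, 88 steps computed alike: a median move of +1.0 kcal/mol, eight of ten from -0.4 kcal/mol to +2.4 kcal/mol: this step lies over the upper end of that span. A median move of +1.0 kcal/mol is less than the scatter around it: the allowance counts for more than the median; for a next step of this class computed alike, add the class's median to its barrier at B3LYP-D3(BJ)/def2-SVP and allow 1.4 kcal/mol either way for the barrier at ωB97M-V/def2-TZVP: the sum lay that near in eight of ten or more of the steps counted. Taken as it is, this step's barrier at B3LYP-D3(BJ)/def2-SVP misses the one at ωB97M-V/def2-TZVP by 3.7 kcal/mol; the sum with the median, 48.7 kcal/mol, is 2.7 kcal/mol off, outside the allowance. This step belongs to the 88 steps counted.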